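What is the barrier of the hydrogen transfer from ethanol to acetaldehyde hydrazone in two kinds of calculation, where does this step stand among its like, and what allowance does a next step of that kind need? The hydrazone `C/[CH:1]=[N:3]\N` has a methyl group and one hydrogen on C1 and an amino group on N3, the two ends of its C1-N3 double bond; ethanol `O[CH2:5][CH3:8]` has the hydroxyl group and two hydrogens, H5 among them, on C5, and C5 is bonded to the methyl carbon C8, which carries H8. Written out, the step is `C/[CH:1]=[N:3]\N.O[CH2:5][CH3:8]>>O[CH:5]=[CH2:8].C[CH2:1][NH:3]N`. Sorted by what happens to the bonds, this step stands with steps that start from two molecules, from a public data set, recomputed alike, in which likewise a carbon-hydrogen bond forms, a hydrogen-nitrogen bond forms, two carbon-hydrogen bonds break, a carbon-carbon single bond becomes a double bond and a carbon-nitrogen double bond becomes a single bond. For the class it counts which bonds change and which of them share an atom, nothing else in the molecules; no member has more than 9 non-hydrogen atoms. C5-H5 breaks and H5-C1 forms, which takes H5 from the carbon bearing the hydroxyl group to the carbon of the hydrazone. C8-H8 breaks and H8-N3 forms, which takes H8 from the methyl carbon to the nitrogen. C5-C8 rises to a double bond, and C1-N3 drops to a single bond. At the saddle point the reacting atoms form a ring of six atoms. In ethenol `[CH2:8]=[CH:5]O`, C5 bears the hydroxyl group and one hydrogen, and C8 is a methylene end; in ethylhydrazine `C[CH2:1][NH:3]N`, C1 bears two hydrogens and the methyl group, and N3 bears one hydrogen and the amino group. Geometries from B3LYP-D3(BJ)/def2-SVP; on them electronic energies in the gas phase, barriers from the separated molecules. 43.0 kcal/mol at B3LYP-D3(BJ)/def2-SVP, 54.5 kcal/mol at ωB97M-V/def2-TZVP: this step's barrier moves by +11.5 kcal/mol between the two. For that change the class's median is +9.5 kcal/mol over 54 steps computed alike; eight of ten lie between +8.4 kcal/mol and +11.5 kcal/mol; this step lies at the upper edge of that span. What carries over to a next step computed alike is the barrier at B3LYP-D3(BJ)/def2-SVP plus the class's median, with an allowance of 2.0 kcal/mol, as an estimate of the barrier at ωB97M-V/def2-TZVP: in the class itself that held for eight of ten or more of the steps. This step's own barriers, 43.0 kcal/mol at B3LYP-D3(BJ)/def2-SVP and 54.5 kcal/mol at ωB97M-V/def2-TZVP, differ by 11.5 kcal/mol; with the median added the sum reads 52.5 kcal/mol and misses by 2.0 kcal/mol: within the allowance. This step belongs to the 54 steps counted.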